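Read from the drawing alone, the reaction `C/[N+:7]([CH2-:4])=[CH:3]\C.C1COC(C[C:9]#[CH:5])O1>>C[N:7]1[CH2:4][CH:5]=[C:9](CC2OCCO2)[C@@H:3]1C` puts a methyl group on N7 and another on C3, leaves C4 as a methylene end with its formal negative charge, and gives N7 a formal positive charge. On the triple bond, C5 carries a hydrogen, while C9 carries a methylene group that links it to a dioxolane ring.

As drawn, from left to right, this step is a 1,3-dipolar cycloaddition of an azomethine ylide to an alkyne.

Partner A is `[CH2-:4]/[N+:7](C)=[CH:3]/C`, which bears C3, C4 and N7, and partner B is `[CH:5]#[C:9]CC1OCCO1`, which bears C5 and C9.

Two bonds form, C3-C9 and C4-C5, and a five-membered ring closes through N7, C4, C5, C9 and C3. In the drawn product, C3-N7 drops to a single bond and C9-C5 drops to a double bond. The methyl groups stay where they stand, and the side chain with the dioxolane ring stays on C9. C3 is a stereocentre in the product as drawn.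

The forecaster reasoned that with no electron-withdrawing group to temper it partner A should react readily even with an unactivated alkyne. The forecaster thought that joining the substituted carbons C3 and C9 would add to the barrier. The forecaster expected the two forming bonds to be unequal. It reasoned that C4-C5 would join the two least encumbered ends and that the methylene end would be the more nucleophilic one. It expected C4-C5 to be shorter and further along at the transition state than C3-C9.

How long are the forming bonds at the saddle point? The optimised structure, a true saddle point with a single imaginary frequency of 256i cm-1, shows lengths of 2.59 Å for C3-C9 and 2.53 Å for C4-C5 at the transition state. For scale, the ring closes with a C3-C9 distance of 1.54 Å at the product end of the path and a C4-C5 distance of 1.51 Å. The blind forecast of 2.42 Å for C3-C9 at the transition state came out 0.17 Å too short. At the methylene end, the forecast of 2.22 Å for C4-C5 came out 0.31 Å too short. The motion across the saddle point divides between the two contacts: of the stretching of the two forming bonds in the imaginary mode, C3-C9 makes up 43%, and of the stretching of the two forming bonds in the imaginary mode, C4-C5 makes up 57%.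

How far have the two new bonds come at that point? For this question, the charges are IAO charges and the bond orders are of Wiberg's kind, in the IAO basis, at B3LYP-D3(BJ)/def2-SVP. C3-C9 stands at 16% of its change in bond order at the transition state, and C4-C5 stands at 18% of its change in bond order. The blind forecast that C4-C5 would be further along than C3-C9 at the transition state does not hold: at the transition state, C4-C5 and C3-C9 are about equally far along. The optimised structure has a synchronicity of 0.95 at the transition state. The bonds present from the start appear there as C3-N7 with a bond order of 1.36 at the transition state, C9-C5 with a bond order of 2.67 and C4-N7 with a bond order of 1.33. The saddle point is early, and along the path the bonds change in one stage.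

Which partner gives electrons on the way to this point? Partner A has given up 0.12 e of charge at the transition state, and partner B has taken up 0.12 e of charge at the transition state. Beside this shift of charge, the gap from the HOMO of partner B to the LUMO of partner A at B3LYP-D3(BJ)/def2-SVP, 7.2 eV, is larger than the gap from the HOMO of partner A to the LUMO of partner B at B3LYP-D3(BJ)/def2-SVP, 4.9 eV.

There remains the height of the barrier, and for all energies here unless something else is named, barriers are counted from the separated molecules and given in electronic energy, in the gas phase, at ωB97M-V/def2-TZVP//B3LYP-D3(BJ)/def2-SVP. From the two free partners the calculation gives a -2.0 kcal/mol barrier at ωB97M-V/def2-TZVP//B3LYP-D3(BJ)/def2-SVP in the gas phase, in electronic energy, above the separated molecules. Counted from their complex, the climb comes to a 4.1 kcal/mol barrier at ωB97M-V/def2-TZVP//B3LYP-D3(BJ)/def2-SVP in the gas phase, in electronic energy, above the complex of the two partners.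

The minus sign means that the saddle point lies below the separated molecules, which first bind to a complex 6.1 kcal/mol below them.

The blind forecast of 8.5 kcal/mol for the barrier in electronic energy above the separated molecules at ωB97M-V/def2-TZVP//B3LYP-D3(BJ)/def2-SVP in the gas phase came out 10.5 kcal/mol too high. The step ends with a -92.6 kcal/mol reaction energy at ωB97M-V/def2-TZVP//B3LYP-D3(BJ)/def2-SVP in the gas phase, in electronic energy, between the separate, relaxed molecules of the two sides.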